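We begin with the bonds, drawing the benzyloxy bridged bicyclic ketone beside the iridium hydride amino alkoxide complex: `c1ccc(CO[C@@]23CCC[C@@H](C2)C[C:3](=[O:6])C3)cc1.[IrH+:7]<-1<-2<-3<-45(<-[c]6([c-]4([c]1([c]3([c]62C)C)C)C)C)<-[NH:5](CC[O:1]5)C>>c1ccc(CO[C@@]23CCC[C@@H](C2)C[C@H:3]([OH:6])C3)cc1.[Ir+:7]<-1<-2<-3<-45(<-[c]6(C)[c]4(C)[c-]3([c]1(C)[c]62C)C)[O:1]CC[N:5]5C`. As drawn, C3-H7 and O6-H5 form while Ir7-H7 and N5-H5 break. The neural network potential OrbMol v2 supplied the coordinates and energies. On Ir7 we read the hydride H7, the nitrogen N5 with its proton H5 and its methyl group, and the oxygen O1, with N5 and O1 joined through an ethylene chain. The ligands on Ir7 at the start include pentamethylcyclopentadienyl and an amino alkoxide. The step is the reduction of a carbonyl group by an iridium hydride and the amine bound beside it. The carbonyl group sits in the bridged ring, and the benzyloxy group sits on a bridgehead carbon. The two drawn molecules make up one complex at the start and at the end. This is a single step of the cycle, from a complex treated as formed. The charges drawn on the metal and on its ring cancel, and the complex is neutral.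

The forecaster saw the structures, the type of step, the method and a remark on the start, but no number. The forecaster reasoned that the strongly donating ring and the anionic oxygen O1 made the hydride on Ir7 rich, while attachment to the metal made H5 on the neutral nitrogen N5 acidic. With a polarised hydride and proton side by side, it took the ketone to be reduced in a single concerted outer-sphere step through a ring of Ir7, H7, C3, O6, H5 and N5. It pictured the start as a hydrogen-bonded encounter pair, with N5-H5 held to O6, and this added somewhat to the barrier. The ketone ring seemed fairly unstrained and the benzyloxy group remote and only mildly withdrawing, which pointed to a moderate barrier. Hydride transfer was taken to lead and proton transfer to follow, leaving C3-H7 still long and Ir7-H7 only modestly stretched at an asynchronous saddle point. The new carbon-hydrogen and oxygen-hydrogen bonds seemed roughly to repay the lost ones, and donation from nitrogen and oxygen into the metal eased the product, which suggested a step slightly uphill.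

We follow the hydride first, from the metal to C3. Ir7-H7 passes from 1.61 Å in the reactant form to 1.90 Å at the transition state. C3-H7 is 1.21 Å in the transition structure and 1.10 Å in the product form. Now we hold the forecast lengths against these. The forecast of 1.50 Å for C3-H7 at the transition state lay 0.29 Å too long, and the guess for Ir7-H7 in the transition state, 1.72 Å, turned out 0.18 Å too short. Then we follow H5 from N5 to O6. In the reactant form N5-H5 is 1.02 Å, at the saddle point 1.17 Å. In the product form O6-H5 measures 0.98 Å. No length is given for O6-H5 in the transition structure, where the method is less sure. At the transition state the hydride lies nearer to carbon than to the metal but still bridges both, and the proton is on the move. At the saddle point the angle Ir7-H7-C3 comes to 156°, and at the saddle point the angle N5-H5-O6 comes to 171°. What happens to the carbonyl group? O6-C3 moves from 1.21 Å through 1.34 Å at the saddle point to 1.42 Å. And what happens to the chelate on Ir7? Ir7-N5 runs from 2.16 Å through 2.09 Å at the saddle point to 1.96 Å, and at the saddle point Ir7-O1 is 2.01 Å; it is 2.06 Å in the reactant form and 1.97 Å in the product form. Last come the energies. OrbMol v2 aims to copy ωB97M-V/def2-TZVPD, and a small network taught at this level on similar steps corrected its electronic energies. Electronic energies include no zero-point energy, and a hydrogen moves in this step. Values are gas-phase electronic energy, measured from the first minimum. We find a saddle point 18.3 kcal/mol above the start. Just one starting conformer and arrangement of the partners was followed. On the barrier the forecaster offered 10.0 kcal/mol, which is 8.3 kcal/mol too low. The second minimum sits 2.6 kcal/mol above the first. The forecast of 2.0 kcal/mol for end minus start was 0.6 kcal/mol too low.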